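Start with the left-hand sides of two drawings, `C[N:4]=[O:1].N/[N:7]=[N:5]/O>>C[N:4]1[O:1][N:7](N)[N:5]1O` for the first reaction and `C[CH:14]=[CH2:3].C1N[C:10](=[NH:12])[NH:9]1>>C[CH:14]([CH3:3])[NH:9]CN[C:10]#[N:12]` for the second reaction. Take nitrosomethane, the left-hand molecule of the first reaction. It carries a methyl group on N4, and N4 is joined to O1 by a double bond. Beside it you have a chain of three nitrogens: an amino group on N7, a double bond from N7 to N5, and a hydroxyl group on N5. Neither structure holds a ring. The hydrogens sit on the methyl carbon, the amino nitrogen and the hydroxyl oxygen, all on atoms without a label.

Now the second reaction. Propene has a methyl group on C14 and a double bond from C14 to the terminal carbon C3. Its partner is a ring of four atoms: C10, N9, a methylene carbon and an unlabelled nitrogen. C10 stands between the two ring nitrogens, and the methylene carbon closes the ring on the other side. Outside the ring, C10 carries N12 by a double bond, and N12 carries H12. Each ring nitrogen bears a hydrogen too, and the methylene carbon bears its pair.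

What changes across the arrow of the first reaction? You can read it off the labels: N4-N5 forms, and O1-N7 forms. N5-N7 drops to a single bond, and so does N4-O1. Go round the product and you meet N4, O1, N7 and N5 in that order, a ring of four atoms with three nitrogens and one oxygen in it. The methyl group stays on N4, the amino group on N7 and the hydroxyl group on N5. Every hydrogen stays where it was. At the transition state the reacting atoms form a ring of four atoms.

In the second reaction, H12 moves from nitrogen to carbon: N12-H12 breaks and C3-H12 forms. C14-N9 forms and N9-C10 breaks, so the ring of the partner opens. C14-C3 drops to a single bond. C10-N12, a double bond on the left, is a triple bond on the right, and you now have a cyano group on the unlabelled nitrogen. Follow the product chain from there: that nitrogen leads to the methylene carbon, the methylene carbon to N9, and N9 to C14. C14 now carries two methyl groups, the old one and the one built from C3 and H12. At the transition state the reacting atoms C14, C3, H12, N12, C10 and N9 form a ring of six atoms.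

Now lay the drawings next to each other. In each, two new bonds form, and a double bond of the left side ends as a single bond. The first reaction closes a ring out of open chains; the second reaction opens the ring it starts with and ends as an open chain. Two bonds break in the second reaction, and none in the first reaction. The drawings also part in their groups and in their rings. The atoms at the changing bonds are nitrogen and oxygen in the first reaction, and carbon, nitrogen and hydrogen in the second reaction.

Seen as a pair, in the second reaction a hydrogen is among the atoms whose bonds form or break, in the first reaction none is; both start from two molecules and end as one; the two are paired because their electronic barriers lie within 5.0 kcal/mol, their heavy atoms within three, they share no molecule and are not of one class. Keep the closed ring of the one product and the cyano group of the other in view.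

All barriers here stand at ωB97M-V/def2-TZVP on geometries from B3LYP-D3(BJ)/def2-SVP in the gas phase; each barrier is counted from the separated molecules. Zero-point and thermal terms come from a frequency calculation at B3LYP-D3(BJ)/def2-SVP, at 298.15 K. For the first reaction, in kcal/mol: 55.4 in electronic energy, 57.7 with zero-point energy, 56.2 as an enthalpy, 70.8 as a free energy (harmonic, 1 atm), 68.9 as a free energy (low modes after Grimme, 1 M). The second reaction's barrier in kcal/mol: electronic energy 55.8; with zero-point energy 54.2; enthalpy 53.5; free energy (harmonic, 1 atm) 66.3; free energy (low modes after Grimme, 1 M) 64.8. From 1 atm to 1 M both free-energy barriers fall by 1.9 kcal/mol at 298.15 K (RT ln 24.46): in each reaction two molecules become one saddle point. Apart from the standard state, the last step moves the first reaction's barrier by 0.0 and the second's by +0.4 kcal/mol: the low modes' treatment after Grimme.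

In electronic energy the two barriers lie within 1.0 kcal/mol of each other; in free energy (low modes after Grimme, 1 M) the first reaction's is the higher by 4.1 kcal/mol. Step by step, the first reaction's barrier less the second's changes by +3.9 with zero-point energy, by -0.8 on the way to enthalpy, by +1.8 on the way to free energy and by -0.4 kcal/mol in the last step: together +4.5 kcal/mol, from -0.4 kcal/mol in electronic energy to +4.1 kcal/mol in free energy (low modes after Grimme, 1 M); a plus raises the first reaction's barrier against the second's. Of the four steps zero-point energy moves the gap most; that step leads in 57 of every 100 pairs of this kind (a hydrogen at the changing bonds in one reaction alone; both from two molecules to one) chosen as this one is, computed alike, in which one step leads at all; what zero-point energy gives, the step to enthalpy takes back in part. Adding zero-point energy moves the second reaction's barrier by -1.6 and the first reaction's by +2.3 kcal/mol: the second reaction's step is the lower.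

In the second reaction as drawn, N12-H12 sits outside the ring of the partner, on the nitrogen that hangs from C10. The drawings show six bonds to hydrogen at the start of the first reaction and eleven at the start of the second. The first reaction has six modes above 2,500 cm-1 in the two separate molecules and six at the saddle point; the second has eleven and ten; in both the first count equals the number of bonds to hydrogen atoms; the second reaction has one such mode fewer at its saddle point and one bond to hydrogen that breaks, N12-H12; the first reaction has none fewer and none that breaks. The first reaction's zero-point step has -0.6 from the modes above 2,500 cm-1 and +2.9 kcal/mol from all other modes together, the second's -5.1 and +3.5 kcal/mol: the part of the modes above 2,500 cm-1 is the lower in the second reaction. In this pair, as in 67 of 100 of its kind, the lower zero-point step is that of the reaction with a hydrogen among the atoms whose bonds form or break; here every pair of the kind is counted, whichever step leads, and only the two zero-point steps are compared. The modes above 2,500 cm-1 are the stretches of the bonds to hydrogen; in the second reaction the hydrogen whose bond breaks has no such stretch at the saddle point, and that stretch's zero-point energy comes off the barrier; all other modes together close again 0.6 kcal/mol of the gap of 4.5 kcal/mol that the modes above 2,500 cm-1 put between the two zero-point steps.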